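`[H]/N=[C:6](/C)[O:1][CH2:8]C`

Question: with C6-H8 to be made and C8-H8 and C6-O1 to be broken, what happens at the reacting atoms of the step `[H]/N=[C:6](/C)[O:1][CH2:8]C>>C[CH:8]=[O:1].[H]/N=[CH:6]/C`, and what barrier does the step have?

In this step a carbon-hydrogen bond forms, a carbon-hydrogen bond breaks, a carbon-oxygen bond breaks and a carbon-oxygen single bond becomes a double bond; the steps of its class, steps that start from one molecule, taken from two public data sets and computed anew, all share this pattern of bonds between the same elements. Of a structure only the changing bonds, and which of them have an atom in common, decide on membership; 9 non-hydrogen atoms is the largest member's size.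

The reactant `[H]/N=[C:6](/C)[O:1][CH2:8]C` is ethyl acetimidate. C6 is the imidate carbon: it carries a methyl group, a double bond to a nitrogen that bears one hydrogen, and a single bond to O1. O1 links C6 to C8, the methylene carbon of the ethyl group. C8 bears a methyl group and two hydrogens, and H8 is one of these two. C8-H8 breaks and C6-H8 forms in the same step. C6-O1 breaks, and C8-O1 rises to a double bond. H8, C6, O1 and C8 are the reacting atoms, and at the saddle point they form a ring of four atoms. One molecule gives two products. The new carbon-oxygen double bond makes acetaldehyde `C[CH:8]=[O:1]`, where C8 now bears one hydrogen besides its methyl group; the new C6-H8 bond makes the imine `[H]/N=[CH:6]/C`, where C6 bears the former H8 in place of O1.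

The two barriers are taken from the minimum at the reactant end of the path; one level serves throughout, B3LYP-D3(BJ)/def2-SVP in the gas phase, for geometries and harmonic frequencies too; in this class one molecule passes through the saddle point. To the electronic barrier is added the change in zero-point energy, the energy that a molecule's vibrations keep even at absolute zero. A correction of -5.1 kcal/mol leads from this step's barrier of 82.8 kcal/mol in electronic energy to 77.7 kcal/mol with zero-point energy. Over 63 counted steps of the class: a median correction of -4.3 kcal/mol, -5.5 kcal/mol to -3.4 kcal/mol for four in five; this step's correction lies inside that range. To estimate a further step of this class, take 4.3 kcal/mol off its electronic barrier and expect to be within 1.2 kcal/mol, as for at least four in five counted steps. The rule's answer for this step is 78.5 kcal/mol, the calculated barrier 77.7 kcal/mol; they part by 0.8 kcal/mol: inside the margin.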